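`CC(=O)[CH:9]=[N+:8]=[N-:6].COC[C:5]#[N:3]>>COC[C:5]1=[N:3][N:6]=[N:8][C@@H:9]1C(C)=O`

`CC(=O)[CH:9]=[N+:8]=[N-:6].c1coc([C:5]#[N:3])n1>>CC(=O)[C@@H:9]1[N:8]=[N:6][N:3]=[C:5]1c1ncco1`

One class holds both reactions shown: taken from left to right as drawn, either one is a 1,3-dipolar cycloaddition of a diazo compound to a cyano group.

One group separates the two reactions: the group on C5, which is a methoxymethyl group in the methoxymethyl member and an oxazol-2-yl group in the oxazol-2-yl member. On the left-hand side of each reaction stand two separate molecules, the same diazo compound and a compound with a cyano group. The diazo compound has the chain C9, N8, N6, with a positive formal charge on N8 and a negative one on N6. On the right-hand side of each stands one molecule without formal charges, holding a ring of five atoms in the sequence C5, N3, N6, N8, C9. Two bonds are new there: C9-C5 forms, and N6-N3 forms. C9-N8 drops to a single bond, and C5-N3 is drawn as a double bond in place of a triple bond. No bond between labelled atoms is gone outright. The varied group sits directly on C5, an atom whose bonds change: on the cyano carbon on the left-hand side, and on a ring carbon bonded to C9 and N3 on the right-hand side.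

Two reaction energies within 1.0 kcal/mol of each other are too close to call; otherwise the more negative one is named as the lower; either member's reaction energy is a difference between the separate, relaxed molecules of the two sides: right-hand side less left-hand side; the four reaction energies are computed at B3LYP-D3(BJ)/def2-SVP for the gas phase; the structures of reactants and products were optimised once, at B3LYP-D3(BJ)/def2-SVP, and their harmonic frequencies come from that level too; each free energy is that of ideal gases at 1 atm and 298.15 K; where two molecules become one, the free motion of two is traded for vibration in one, and the entropy so lost puts the reaction energy in free energy above the electronic one.

Taken in electronic energy, the reaction energy is -6.2 kcal/mol in the methoxymethyl member's case and -8.9 kcal/mol in the oxazol-2-yl member's; the difference comes to 2.7 kcal/mol, and the lower value belongs to the oxazol-2-yl member.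

For the reaction energy in free energy the calculation returns 9.9 kcal/mol for the methoxymethyl member and 7.5 kcal/mol for the oxazol-2-yl member; the oxazol-2-yl member's reaction energy is the lower of the two, by 2.4 kcal/mol.

The difference, the oxazol-2-yl member's reaction energy less the methoxymethyl member's, is itself a reaction energy: that of a formal exchange, the oxazol-2-yl member's reaction run forwards and the methoxymethyl member's run backwards.

From electronic energy to free energy, +16.1 kcal/mol is the shift of the methoxymethyl member's reaction energy and +16.4 kcal/mol that of the oxazol-2-yl member's; that takes the difference from -2.7 kcal/mol to -2.4 kcal/mol: a change of 0.3 kcal/mol.

Within the class (47 counted pairs from 39 reactions), a pair's difference changes by a median of 0.5 kcal/mol, against 17.2 kcal/mol for a reaction energy alone, both as sizes; in eight pairs out of ten the change is 1.3 kcal/mol or less; ranking is possible in electronic energy for 38 pairs: in free energy the ranking comes out the same in 29, opposite in none, too close to call in 9; that count includes this pair.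

If a further pair from the class is to be judged, estimate the difference in free energy by the one in electronic energy; eight times out of ten the two lie within 1.3 kcal/mol; the ranking is kept in 29 of 38 ranked pairs; the 0.5 kcal/mol of a difference compares with 17.2 kcal/mol for a reaction energy on its own: at least double; the counts compare one setting with the other and give no verdict on the harmonic treatment.

The rule, applied to this pair, misses by 0.3 kcal/mol, within the 1.3 kcal/mol allowed; the ranking is the same both times: the oxazol-2-yl member lies lower in electronic energy and in free energy.

How often such an estimate holds was counted on some computed cases of the class; for further cases it may hold less often.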